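`CC(C)(C)[C@H:5]([CH:4]=[CH2:9])[O:2][C:8](C)=[CH2:3]>>CC(C)(C)/[CH:5]=[CH:4]\[CH2:9][CH2:3][C:8](C)=[O:2]`

`CC(=O)[C@@H:5]([CH:4]=[CH2:9])[O:2][C:8](C)=[CH2:3]>>CC(=O)/[CH:5]=[CH:4]\[CH2:9][CH2:3][C:8](C)=[O:2]`

One class holds both reactions shown: taken from left to right as drawn, either one is a Claisen-type [3,3]-sigmatropic rearrangement of an allyl vinyl or allyl aryl ether, sulfide or amine.

The single change between the two reactions is the group on C5: a tert-butyl group in the tert-butyl member, an acetyl group in the acetyl member. On the left-hand side of each reaction stands an ether. Its oxygen O2 joins C5, which carries the varied group and the vinyl unit of C4 and C9, to C8, which carries a methyl group and the methylene end C3. On the right-hand side stands an open-chain ketone, with O2 as its carbonyl oxygen on C8 and a chain that runs from C8 through C3 and C9 to C4 and C5. The right-hand side has the new bond C3-C9, and O2-C5 is lost. C8-O2 rises to a double bond and C3-C8 drops to a single bond; C5-C4 rises to a double bond and C4-C9 drops to a single bond. As drawn, C9 and the varied group stand on the same side of C5-C4. The varied group sits directly on C5 on both sides: on the left-hand side C5 holds the bond that breaks, and on the right-hand side it is one end of the double bond C5-C4.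

The reaction energies compared are electronic ones, for the gas phase; at neither level is a structure relaxed again: reactants and products stand as optimised at B3LYP-D3(BJ)/def2-SVP; lower means further towards the negative; at 1.0 kcal/mol or less apart, two reaction energies are too close to call; either member's reaction energy is a difference between the reactant and the product, each at its lowest located minimum: right-hand side less left-hand side.

The reaction energies at B3LYP/def2-SVP are -17.0 kcal/mol (the tert-butyl member) and -22.9 kcal/mol (the acetyl member): a difference of 5.9 kcal/mol, and the acetyl member lies lower.

The tert-butyl member's reaction energy at B3LYP-D3(BJ)/def2-SVP amounts to -16.5 kcal/mol, the acetyl member's to -23.2 kcal/mol; the difference comes to 6.7 kcal/mol, and the lower value belongs to the acetyl member.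

The difference, the acetyl member's reaction energy less the tert-butyl member's, is itself a reaction energy: that of a formal exchange, the acetyl member's reaction run forwards and the tert-butyl member's run backwards.

On going from B3LYP/def2-SVP to B3LYP-D3(BJ)/def2-SVP the reaction energy of the tert-butyl member shifts by +0.5 kcal/mol, the one of the acetyl member by -0.3 kcal/mol; the difference was -5.9 kcal/mol and becomes -6.7 kcal/mol: a change of 0.8 kcal/mol.

For this class the count runs over 1,479 pairs, which draw on 1,517 reactions: the median sizes are 1.5 kcal/mol for the shift of a reaction energy and 0.7 kcal/mol for the change of a difference; in eight pairs out of ten the change stays at 1.5 kcal/mol or less; ranking is possible at B3LYP/def2-SVP for 1,088 pairs: at B3LYP-D3(BJ)/def2-SVP the ranking comes out the same in 931, opposite in 5, too close to call in 152; that count includes this pair.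

If a further pair from the class is to be judged, carry the difference at B3LYP/def2-SVP over unchanged; eight times out of ten the difference at B3LYP-D3(BJ)/def2-SVP lies within 1.5 kcal/mol of that; in 931 of the 1,088 ranked pairs the lower member stays the same; single reaction energies are shifted at least twice as much, 1.5 kcal/mol against 0.7 kcal/mol in the median; the 1.5 kcal/mol reflects how the differences scatter, not how accurate either level is.

Held against that rule, this pair's difference changes by 0.8 kcal/mol, within the rule's 1.5 kcal/mol; at B3LYP/def2-SVP as at B3LYP-D3(BJ)/def2-SVP, the lower reaction energy belongs to the acetyl member.

How often such an estimate holds was counted on some computed cases of the class; for further cases it may hold less often.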